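Groups at the reacting atoms, read straight off the drawing: `COC(OC)[C@@H:5]1[CH:4]=[CH:7][CH2:11][CH:6]=[CH:8]1>>COC(OC)[c:5]1[cH:4][cH:7][cH:11][cH:6][cH:8]1.[H][H]`. As drawn, from left to right, this step is a loss of dihydrogen from a cyclohexa-1,4-diene to an arene. The reactant `COC(OC)[CH:5]1[CH:4]=[CH:7][CH2:11][CH:6]=[CH:8]1` is a ring of six carbons with two ring double bonds and two saturated ring positions opposite each other. One of those positions is C5. It carries H5 and a dimethoxymethyl group, whose carbon holds two methoxy groups and one hydrogen; that group is the sole substituent on the ring. The other saturated position is C11, a bare methylene: it carries H11 and one further hydrogen, which stays. C5 has C4 and C8 as ring neighbours, C11 has C7 and C6, and the double bonds are C4-C7 and C6-C8. Each saturated carbon is flanked by two alkene carbons, and each of those four alkene carbons carries one hydrogen of its own.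

Two bonds to hydrogen break here: H5-C5 at the substituted carbon and C11-H11 at the methylene. One bond forms, H5-H11, between those two hydrogens, and it gives dihydrogen `[H][H]`. Inside the ring, C5-C4, C5-C8, C7-C11 and C11-C6, all single as drawn in the reactant, gain double-bond character. C4-C7 and C6-C8 drop toward a single bond. The dimethoxymethyl group is drawn the same on both sides. The product `COC(OC)[c:5]1[cH:4][cH:7][cH:11][cH:6][cH:8]1` has a new benzene ring: C5 now bears the dimethoxymethyl group and no hydrogen, and C11 bears one hydrogen.

On geometries from B3LYP-D3(BJ)/def2-SVP throughout: electronic energies in the gas phase, with barriers from the reactant at its lowest located minimum. This step's barrier reads 50.4 kcal/mol at M06-2X/def2-TZVP and 49.7 kcal/mol at ωB97M-V/def2-TZVP, a move by -0.7 kcal/mol. Of its class 73 steps are computed alike: for them that move has a median of -0.7 kcal/mol, and eight of ten lie between -0.9 kcal/mol and -0.4 kcal/mol: this step lies inside that span. What to allow for on a next step of this class computed alike: 0.3 kcal/mol around the barrier at M06-2X/def2-TZVP with the class's median added, as in eight of ten or more of these steps. Tried on this step: 49.7 kcal/mol expected, 49.7 kcal/mol found at ωB97M-V/def2-TZVP: off by 0.0 kcal/mol, inside the allowance.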